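`O=c1o[cH:4][c:3](C(F)(F)F)[cH:1][cH:8]1.c1ccc([C:2]#[CH:7])nc1`

At the reacting atoms of this step, the structures show a ring oxygen beside C4, a carbonyl carbon beside C8, a trifluoromethyl group on C3 and a pyridine ring on C2: `O=c1o[cH:4][c:3](C(F)(F)F)[cH:1][cH:8]1.c1ccc([C:2]#[CH:7])nc1>>O=C1O[C@H:4]2[C:3](C(F)(F)F)=[CH:1][C@@H:8]1[C:2](c1ccccn1)=[CH:7]2`. As drawn, from left to right, this step is a Diels-Alder reaction of a 2-pyrone with an alkyne. The first reactant is a six-membered ring of five carbons and one oxygen, with the carbonyl group on a carbon bonded to that oxygen. Reading round the ring from the oxygen, the remaining atoms are C4, C3, C1 and C8, and C4, C1 and C8 each bear one hydrogen. The second reactant is a terminal alkyne: C7 bears one hydrogen, and C2 is attached to the pyridine ring at the carbon next to the ring nitrogen. The product is a bicyclic lactone. Two bonds form: C8-C2 joins the pyrone ring to the alkyne carbon that bears the pyridine ring, and C4-C7 joins it to the alkyne carbon that bears hydrogen. No bond breaks. C2-C7, the triple bond of the alkyne, is a double bond in the product. C3-C4 and C8-C1, the two carbon-carbon double bonds of the pyrone ring as drawn, each drop to a single bond, and C1-C3 rises to a double bond. Three bridges join C4 and C8 in the product: the ring oxygen with the carbonyl carbon, C3 with C1, and C7 with C2. Electronic energies in the gas phase are used throughout; a reaction energy is the difference between the separate, relaxed molecules of the two sides; only the level of the energy changes: the geometries are those of B3LYP-D3(BJ)/def2-SVP. The reaction energy of this step is -39.1 kcal/mol at M06-2X/def2-TZVP, -44.1 kcal/mol at ωB97M-V/def2-TZVP: a shift of -5.0 kcal/mol. Among the 389 steps counted for this class, the shift has its median at -4.9 kcal/mol; -5.9 kcal/mol to -4.3 kcal/mol holds eight of ten; this step is among those counted and lies inside that span. With a further step of this class in hand, the reaction energy at ωB97M-V/def2-TZVP is estimated as the one at M06-2X/def2-TZVP less 4.9 kcal/mol, allowing 1.0 kcal/mol, as far as that span reaches from the median; the margin tells how well the one level can stand in for the other in this class, not how accurate either is. On this step: -39.1 kcal/mol less 4.9 kcal/mol gives -44.0 kcal/mol, against -44.1 kcal/mol at ωB97M-V/def2-TZVP; 0.1 kcal/mol apart, inside the margin.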